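On seeing `C=C(N)N=C(C)C` and its product `CC1(C)CC(N)=N1`, the forecaster thought of a ring closure of an open conjugated chain. The chain can be read off the labelled reactant `C[C:5](C)=[N:2][C:8](N)=[CH2:4]`. It runs from the methylene carbon C4 through C8, which bears the amino group, and through N2 to C5, which bears two methyl groups. In the product `C[C:5]1(C)[N:2]=[C:8](N)[CH2:4]1` these four atoms make up a four-membered ring. C5-C4 forms as the one new bond. C8-C4 drops to a single bond, C8-N2 rises to a double bond, and C5-N2 drops to a single bond.

The forecaster reasoned that no bond is cut in this step. It reasoned that the cost would be the conjugation given up on closing a small ring, and that a single new sigma bond would be the only return. The forecaster argued that the two chain ends would have to twist while the new bond is still long, so that the saddle point should lie high. The amino group on C8 was expected to push electron density toward C4, and the forecaster thought that this should ease the approach of C4 to C5. The two methyl groups on C5 were expected to hinder the closure in one respect and to help it in another, and the forecaster judged that these influences would roughly cancel. The forecaster concluded that the barrier would still be large. The forecaster assumed that the closure would cost energy overall. It reasoned that the transition state should therefore look like the ring, with the ends turned and the forming contact already short. The forecaster held that the transition state would be late.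

The calculation locates a transition state in which the reacting atoms form a ring of four atoms, and the path runs in one stage. For the geometry of the new bond the calculation gives C5-C4 at 2.21 Å at the transition state, against C5-C4 at 1.57 Å at the product end of the path. For the electronic description, the charges are IAO charges and the bond orders are of Wiberg's kind, in the IAO basis, at B3LYP-D3(BJ)/def2-SVP. The calculation gives a bond order of 0.49 for C5-C4 at the transition state, and C5-C4 has covered 49% of the way to its product bond order. The three bonds of the old chain appear at the saddle point with a bond order of 1.27 for C8-C4, a bond order of 1.43 for C8-N2 and a bond order of 1.32 for C5-N2. The polarity of the two ends can be followed through their charges. On the methylene end the calculation finds a charge of -0.45 e on C4 at the reactant end of the path and a charge of -0.44 e on C4 at the transition state. On the dimethyl-bearing end it finds a charge of 0.21 e on C5 at the reactant end of the path and a charge of 0.24 e on C5 at the transition state.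

The question of height comes next, and energies are given in electronic energy at M06-2X/def2-TZVP//B3LYP-D3(BJ)/def2-SVP in the gas phase, unless something else is named, and a barrier is counted from the minimum at the reactant end of the path. The calculation gives a barrier of 37.5 kcal/mol in electronic energy above the minimum at the reactant end of the path at M06-2X/def2-TZVP//B3LYP-D3(BJ)/def2-SVP in the gas phase. How does this number depend on the functional? On this one geometry the barrier in electronic energy above the minimum at the reactant end of the path in the gas phase comes to 35.5 kcal/mol at B3LYP-D3(BJ)/def2-SVP, 35.8 kcal/mol at ωB97M-V/def2-TZVP and 37.5 kcal/mol at M06-2X/def2-TZVP. For the balance between open chain and ring the calculation gives a reaction energy of -1.0 kcal/mol in electronic energy between the minima at the two ends of the path at M06-2X/def2-TZVP//B3LYP-D3(BJ)/def2-SVP in the gas phase.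

The guesses can now be set against these results one at a time. On the height of the saddle point, the blind forecast of 40.0 kcal/mol for the barrier in electronic energy above the minimum at the reactant end of the path at M06-2X/def2-TZVP//B3LYP-D3(BJ)/def2-SVP in the gas phase came out 2.5 kcal/mol too high. On the length of the new bond, the blind forecast of 2.05 Å for C5-C4 at the transition state came out 0.16 Å too short. On the place of the saddle point along the path, the blind forecast that the transition state would be late does not hold: this is a central transition state.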